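Notes to self on this step, starting from the drawing: `N#CC[N:6]=[N+:9]=[N-:2].CC(C)O[CH:8]=[C:1](C)C>>CC(C)O[C@H:8]1[N:6](CC#N)[N:9]=[N:2][C:1]1(C)C`. Take the azide first, `N#CC[N:6]=[N+:9]=[N-:2]`. Its three nitrogens run in a chain: N6, N9, N2. N6 carries a methylene group, and that methylene carries a cyano group. N9 in the middle has the formal plus charge. N2 at the end of the chain has the formal minus charge and holds no substituent. Now the alkene, `C[C:1](C)=[CH:8]OC(C)C`. Its double bond joins C8 and C1. C8 carries one hydrogen and an isopropoxy group, bound through oxygen. C1 carries two methyl groups and no hydrogen. The two ends of the alkene are thus unlike: an oxygen on C8, two methyl groups on C1.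

The pairing as drawn: N6 goes to C8, and N2 goes to C1. The product `CC(C)O[C@H:8]1[N:6](CC#N)[N:9]=[N:2][C:1]1(C)C` holds a five-membered ring. That ring runs through C8, N6, N9, N2 and C1. The cyanomethyl chain stays on N6, the isopropoxy group stays on C8, and both methyl groups stay on C1. In the drawn ring, C8-C1 drops to a single bond and N6-N9 drops to a single bond, while N9 and N2 stand joined by a double bond.

The step drawn here, read from left to right, is a 1,3-dipolar cycloaddition of an azide to an alkene.

Two bonds to track from here: N6-C8 and N2-C1. The charges are IAO charges and the bond orders are of Wiberg's kind, in the IAO basis. Unless something else is named, barriers are counted from the complex of the two partners and given in electronic energy, in the gas phase, at B3LYP-D3(BJ)/def2-SVP.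

Where does the transition state lie? The transition state is reached at 37% of the stretch of the path in which the bonds change. Going by the two forming bonds, is that early or late? Early or late is judged here by the bond orders: on average the two forming bonds have come 34% of their way at the transition state (early under 40%, late over 60%), which makes it early; the place on the way, in per cent of the stretch, is a second measure. For N6-C8 and N2-C1 in the calculation, the point at 37% of the stretch of the path in which the bonds change has an electronic energy at B3LYP-D3(BJ)/def2-SVP in the gas phase of 18.7 kcal/mol above the complex of the two partners, with 2.38 Å for N6-C8 (bond order 0.21), 1.99 Å for N2-C1 (0.44). Which of these two bonds has come further at the transition state? N2-C1 is further along than N6-C8 at the transition state.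

How high is the climb? The calculation gives a barrier of 18.7 kcal/mol at B3LYP-D3(BJ)/def2-SVP in the gas phase, in electronic energy, above the complex of the two partners. Beside it stands a barrier of 23.0 kcal/mol at ωB97M-V/def2-TZVP//B3LYP-D3(BJ)/def2-SVP in the gas phase, in electronic energy, above the complex of the two partners.

Do N6-C8 and N2-C1 change together or one after the other? Along the path N6-C8 lags behind N2-C1. Bond by bond, N2-C1 has made half of its change by 39% of the stretch of the path in which the bonds change, and N6-C8 has made half of its change by 66% of that stretch. The path runs in one stage.

Next stop for N6-C8 and N2-C1 on the computed path: the point at 99% of the stretch of the path in which the bonds change has an electronic energy at B3LYP-D3(BJ)/def2-SVP in the gas phase of 10.2 kcal/mol below the complex of the two partners, with 1.60 Å for N6-C8 (bond order 0.86), 1.49 Å for N2-C1 (0.95). At 99% of that stretch the path is not yet at its end: the energy there lies 12.2 kcal/mol above the minimum at the product end of the path. For the whole step, the calculation finds a reaction energy of -22.4 kcal/mol at B3LYP-D3(BJ)/def2-SVP in the gas phase, in electronic energy, between the minima at the two ends of the path.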